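`N/[N:2]=[C:7](\O)[CH:5]=[CH2:4]`

Notes to self. The bonds change inside a ring of four atoms at the saddle point: N2, C7, C5 and C4. The starting structure is `[CH2:4]=[CH:5]/[C:7](O)=[N:2]/N`, an open chain in which N2 is double-bonded to C7, C7 carries the hydroxyl group and is singly bonded to C5, and C5 is double-bonded to the terminal methylene C4. N2 also carries the amino group. The product is `NN1CC=C1O`. Written with labels, the step is `N/[N:2]=[C:7](\O)[CH:5]=[CH2:4]>>N[N:2]1[CH2:4][CH:5]=[C:7]1O`.

Reading the drawings: C4-N2 forms, and that closes the chain. C5-C4 drops to a single bond. C7-C5 rises to a double bond. C7-N2 drops to a single bond. Four bonds change, and nothing outside these four atoms is redrawn; the hydroxyl and amino groups stay where they are.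

What I want to keep from this one is the size of the barrier and how the value moves with the level. How high is the climb at the geometry's own level? Which way does each other level move it, and by how many kcal/mol? A note on conventions before any value: the level is B3LYP-D3(BJ)/def2-SVP in the gas phase and the energies are given in electronic energy, unless something else is named; a barrier is counted from the minimum at the reactant end of the path. The saddle point and the minima on both sides were optimised there, and every other level is a single point on those structures.

For the climb itself, the calculation gives a barrier of 46.0 kcal/mol in electronic energy above the minimum at the reactant end of the path at B3LYP-D3(BJ)/def2-SVP in the gas phase. For the energy change over the step it gives a reaction energy in electronic energy between the minima at the two ends of the path at B3LYP-D3(BJ)/def2-SVP in the gas phase that comes to 27.3 kcal/mol.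

Now the second level on my list. The calculation gives a barrier of 46.2 kcal/mol in electronic energy above the minimum at the reactant end of the path at B3LYP/def2-SVP//B3LYP-D3(BJ)/def2-SVP in the gas phase. Against the starting value, going from B3LYP-D3(BJ)/def2-SVP to B3LYP/def2-SVP//B3LYP-D3(BJ)/def2-SVP, in electronic energy in the gas phase, moves the barrier, counted from the minimum at the reactant end of the path, by 0.2 kcal/mol, which counts as about the same.

Two levels remain to go through. The calculation gives a barrier of 47.6 kcal/mol in electronic energy above the minimum at the reactant end of the path at M06-2X/def2-TZVP//B3LYP-D3(BJ)/def2-SVP in the gas phase, alongside a reaction energy in electronic energy between the minima at the two ends of the path at M06-2X/def2-TZVP//B3LYP-D3(BJ)/def2-SVP in the gas phase that comes to 24.6 kcal/mol. In this case going from B3LYP-D3(BJ)/def2-SVP to M06-2X/def2-TZVP//B3LYP-D3(BJ)/def2-SVP, in electronic energy in the gas phase, raises the barrier, counted from the minimum at the reactant end of the path, by 1.6 kcal/mol.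

For the remaining level the calculation gives a barrier of 47.5 kcal/mol in electronic energy above the minimum at the reactant end of the path at ωB97M-V/def2-TZVP//B3LYP-D3(BJ)/def2-SVP in the gas phase, alongside a reaction energy in electronic energy between the minima at the two ends of the path at ωB97M-V/def2-TZVP//B3LYP-D3(BJ)/def2-SVP in the gas phase that comes to 25.3 kcal/mol. As for the shift, going from B3LYP-D3(BJ)/def2-SVP to ωB97M-V/def2-TZVP//B3LYP-D3(BJ)/def2-SVP, in electronic energy in the gas phase, raises the barrier, counted from the minimum at the reactant end of the path, by 1.5 kcal/mol.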